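On both sides of `CN(C)C(=O)[C:2](=[CH2:3])[CH2:9][N:6]=[N+:1]=[N-:8]>>CN(C)C(=O)[C:2]([CH2:3][N:8]=[N+:1]=[N-:6])=[CH2:9]`, a dimethylamide group sits on C2, the central carbon of the three-carbon unit C3, C2, C9. The step drawn here, read from left to right, is a [3,3]-sigmatropic shift of an allylic azide (Winstein rearrangement). The molecules on the two sides of this step are the same, though atoms have changed places: the step is degenerate. In the reactant, C2 is double-bonded to the methylene end C3 and single-bonded to the methylene carbon C9, and C9 carries the azide chain through N6. That chain runs from N6 through N1, which bears the formal positive charge, to the terminal N8, which bears the formal negative charge. C3 and C9 each carry two hydrogens, and the dimethylamide group, bound through its carbonyl carbon, is the sole substituent on the three-carbon unit apart from the azide chain. At the two ends of the unit, N8-C3 forms and N6-C9 breaks. Within the unit, C2-C3 drops to a single bond and C9-C2 rises to a double bond. In the product, C9 is the methylene end of the new double bond, C3 bears the azide chain through N8, and N6 is the terminal nitrogen with the formal negative charge. One level throughout, B3LYP-D3(BJ)/def2-SVP, gas phase, geometries and harmonic frequencies included; in this class one molecule passes through the saddle point; each barrier is taken from the reactant at its lowest located minimum. Zero-point energy is what a molecule's vibrations keep at absolute zero; a barrier takes in its change from starting point to saddle point. The correction of -1.0 kcal/mol carries this step's electronic barrier, 27.0 kcal/mol, to the barrier with zero-point energy, 26.0 kcal/mol. Counted over 141 of the class's steps, the correction has a median of -1.3 kcal/mol; the middle four fifths reach from -1.6 kcal/mol to -1.1 kcal/mol; the step told here lies over that range. The rule to carry over: electronic barrier less 1.3 kcal/mol gives the barrier with zero-point energy, within 0.3 kcal/mol for at least four in five counted steps. Tried on this step: 27.0 kcal/mol with 1.3 kcal/mol taken off comes to 25.7 kcal/mol; the calculation gives 26.0 kcal/mol: 0.3 kcal/mol off, inside the margin; the margin is the greater distance from the median to an end of the range, so a step past the end nearer the median may still fall inside it.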